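What has to change for the open chain `FC(F)(F)[C:2](/[CH:9]=[CH:1]\[CH:8]=[CH2:6])=[CH2:3]` to become `FC(F)(F)[C:2]1=[CH:9][CH:1]=[CH:8][CH2:6][CH2:3]1`? One new bond, C6-C3, forms between the two methylene ends of the chain. Along with it, C6-C8 drops to a single bond, and so do C1-C9 and C2-C3. In between, C8-C1 rises to a double bond, and C9-C2 rises to a double bond as well. The trifluoromethyl group stays on C2 throughout and takes part in none of these changes. The product as drawn is a six-membered carbon ring with two double bonds, and every bond change happens in the same step.

So much can be read from the drawings. What they leave open is the height of the climb. A height means nothing until its terms are fixed, which is the next thing to know: the level is B3LYP-D3(BJ)/def2-SVP in the gas phase and the energies are given in electronic energy, unless something else is named; a barrier is counted from the reactant at its lowest located minimum. The saddle point and the minima on both sides were optimised there, and every other level named below is a single point on those structures. On these terms the ring closure has a 24.0 kcal/mol barrier in electronic energy above the reactant at its lowest located minimum at B3LYP-D3(BJ)/def2-SVP in the gas phase. And where does the ring end up against the chain? The calculation finds a -23.1 kcal/mol reaction energy in electronic energy between the separate, relaxed molecules of the two sides at B3LYP-D3(BJ)/def2-SVP in the gas phase.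

A sceptic now asks how much of that barrier belongs to the molecule and how much to the level chosen. What does the same saddle point give elsewhere? Keep the basis set and change the rest, and the result is a 24.9 kcal/mol barrier in electronic energy above the reactant at its lowest located minimum at ωB97X-D/def2-SVP//B3LYP-D3(BJ)/def2-SVP in the gas phase. As for the difference, set against B3LYP-D3(BJ)/def2-SVP, ωB97X-D/def2-SVP//B3LYP-D3(BJ)/def2-SVP moves the barrier, counted from the reactant at its lowest located minimum, by 1.0 kcal/mol, which counts as about the same, both in electronic energy in the gas phase. The energy of reaction there comes out as a -28.8 kcal/mol reaction energy in electronic energy between the separate, relaxed molecules of the two sides at ωB97X-D/def2-SVP//B3LYP-D3(BJ)/def2-SVP in the gas phase.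

What happens with another basis set? The closure then shows a 24.9 kcal/mol barrier in electronic energy above the reactant at its lowest located minimum at ωB97X-D/6-311+G(d,p)//B3LYP-D3(BJ)/def2-SVP in the gas phase. Here, set against B3LYP-D3(BJ)/def2-SVP, ωB97X-D/6-311+G(d,p)//B3LYP-D3(BJ)/def2-SVP moves the barrier, counted from the reactant at its lowest located minimum, by 0.9 kcal/mol, which counts as about the same, both in electronic energy in the gas phase. Between chain and ring lies a -26.6 kcal/mol reaction energy in electronic energy between the separate, relaxed molecules of the two sides at ωB97X-D/6-311+G(d,p)//B3LYP-D3(BJ)/def2-SVP in the gas phase.

One level remains to be asked. It yields a 25.5 kcal/mol barrier in electronic energy above the reactant at its lowest located minimum at ωB97M-V/def2-TZVP//B3LYP-D3(BJ)/def2-SVP in the gas phase, along with a -25.9 kcal/mol reaction energy in electronic energy between the separate, relaxed molecules of the two sides at ωB97M-V/def2-TZVP//B3LYP-D3(BJ)/def2-SVP in the gas phase. For the barrier, set against B3LYP-D3(BJ)/def2-SVP, ωB97M-V/def2-TZVP//B3LYP-D3(BJ)/def2-SVP raises the barrier, counted from the reactant at its lowest located minimum, by 1.5 kcal/mol, both in electronic energy in the gas phase.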